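`CC[C@:2]1(c2cccc(C#N)c2)[CH2:4][C:9](=O)[O:5]1`

Two bonds have to break in this step, C4-C2 and O5-C9, while C2-O5 and C4-C9 each have to rise to a double bond; read them off the drawing: `CC[C@:2]1(c2cccc(C#N)c2)[CH2:4][C:9](=O)[O:5]1>>CC[C:2](c1cccc(C#N)c1)=[O:5].O=[C:9]=[CH2:4]`. As drawn, from left to right, this step is a [2+2] cycloreversion of a beta-lactone to a ketene and a carbonyl compound. What do you have in front of you on the left? The reactant `CC[C@:2]1(c2cccc(C#N)c2)[CH2:4][C:9](=O)[O:5]1` is one molecule with a four-membered ring, and you can walk round that ring atom by atom: C2, C4, C9, O5, and back to C2. What sits at C2? That carbon carries an ethyl group and a benzene ring with a cyano group in the meta position, beside its two ring bonds to C4 and O5. Those are four different groups on one carbon: C2 is a stereocentre, and the drawing gives it one definite configuration. And C4? It is a plain methylene group, with two hydrogens and no other substituent. C9 is the carbonyl carbon of the lactone: it holds a doubly bonded oxygen outside the ring, and it is joined to C4 and to the ring oxygen O5. Now look at the two bonds that break: they share no atom, and they lie opposite each other in the ring. What do you get on the right? The ring is gone, and you have two molecules. C2-O5 rises to a double bond: C2 is now the carbonyl carbon of the ketone `CCC(=O)c1cccc(C#N)c1`, bearing the ethyl group and the cyano-substituted benzene ring, and it is a stereocentre no longer. C4-C9 rises to a double bond: C9, with its own oxygen, is now the middle carbon of the ketene `[CH2:4]=[C:9]=O`, and C4 is its methylene end. Counted from the reactant at its lowest located minimum; in this class one molecule passes through the saddle point; all at B3LYP-D3(BJ)/def2-SVP in the gas phase, the geometries and harmonic frequencies too. Added here is the change in zero-point energy, the energy that a molecule's vibrations keep even at absolute zero. The barrier goes from 48.6 kcal/mol in electronic energy to 45.9 kcal/mol with zero-point energy: by -2.7 kcal/mol. 166 reactions of the class are counted: their median correction is -3.0 kcal/mol, and four of five run from -3.5 kcal/mol to -2.6 kcal/mol. What to try on a further reaction of the class: take off 3.0 kcal/mol, allow a margin of 0.5 kcal/mol; at least four cases in five stayed inside that. Here: 48.6 kcal/mol less 3.0 kcal/mol leaves 45.6 kcal/mol, against 45.9 kcal/mol computed: 0.3 kcal/mol apart, inside the margin.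

How often such an estimate holds was counted on some computed cases of the class; for further cases it may hold less often.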